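Let us put on the board what the forecaster could see, and what not. It could see the two reactants, `C[C:2](C)=[CH2:7]` and `N#C[CH:5]=O`, the product `C[CH:2](C)[CH2:7][C:5](=O)C#N`, and the list of bonds that change. It saw no length, no bond order, no charge and no energy from any calculation.

We read the drawing ourselves. C2 carries two methyl groups and is doubly bonded to the methylene carbon C7. C5 is the carbonyl carbon of the other reactant, and it bears the cyano group and H5. In the product, C7-C5 is a new bond, C2-H5 is a new bond, and C5-H5 is lost. C2-C7 drops to a single bond. The four reacting atoms C2, C7, C5 and H5 make a ring of four at the saddle point.

Now the forecaster's reasoning. The forecaster reasoned that a four-membered arrangement, with a hydrogen shifting inside a small ring, would carry a large barrier without a catalyst. It reasoned that the cyano group would make C5 strongly electrophilic, so that C7 could begin to bond to C5 with charge shifting toward the carbonyl oxygen and the cyano group. The forecaster thought that this attack would leave positive character on C2, that the two methyl groups would stabilise it, and that H5 would then shift with hydride-like character. These effects were expected to soften the barrier. The forecaster argued that the four-centre geometry, with the loss of the alkene pi bond and of the carbonyl conjugation, would nevertheless keep it large. On the geometry, the forecaster pictured the polar attack as only partly developed, so it expected the carbon-carbon contact to be still quite long. It expected H5 to sit roughly between its two carbons, with the forming bond to C2 expected to be somewhat longer than the breaking bond to C5. The forecaster judged that this uneven bonding would make the transition state neither reactant-like nor product-like, and it guessed a central one.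

Now we turn to the calculation.

The saddle point and the energies are the RGD1 data set's: electronic energies at B3LYP-D3/TZVP in the gas phase, each side as the set optimised it, each molecule on its own. The set assigned the saddle point to this reaction with a trained classifier and reports no path followed from it at a DFT level. Bond orders (Wiberg, IAO basis) and IAO charges are ours, at B3LYP-D3(BJ)/def2-SVP on the set's geometries.

We begin with the geometry of the four-membered ring. The calculation gives 1.72 Å for C2-H5 and 1.67 Å for C7-C5 and 1.22 Å for C5-H5 at the transition state. The bond orders belong beside these lengths: we find C7-C5 with a bond order of 0.73, C5-H5 with a bond order of 0.65 and C2-H5 with a bond order of 0.19. The former double bond appears as C2-C7 with a bond order of 1.12. On how far each carbon-hydrogen bond has changed: C2-H5 stands at 20% of its change in bond order, and C5-H5 stands at 27% of its change in bond order. For the carbon-carbon bond, C7-C5 stands at 74% of its change in bond order. On the ring as a whole, the three forming and breaking bonds have made 40% of their change in bond order on average.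

What do the charges on the two alkene carbons look like? The calculation gives C2 with a charge of 0.20 e and C7 with a charge of -0.31 e. On the other side of the ring we find C5 with a charge of 0.21 e and H5 with a charge of 0.09 e.

How high is the climb? The calculation gives a 40.6 kcal/mol barrier above the separate reactants. For the balance between the two sides it gives a reaction energy that comes to -28.6 kcal/mol. The way back has a reverse barrier of 69.2 kcal/mol above the product.

That leaves the verdicts, item by item. On the carbon-carbon contact: the blind forecast of 2.15 Å for C7-C5 at the transition state was 0.48 Å too long. On the hydrogen and its new partner: the forecast of 1.50 Å for C2-H5 was 0.22 Å too short. On the position of the saddle point: the blind forecast that the transition state would be central holds: the saddle point is central. On the energy: the blind forecast of 41.0 kcal/mol for the barrier was 0.4 kcal/mol too high, which counts as a hit.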